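`C[N-:8][N+:3]#[C:9]C(F)(F)F.CN(C)C(=O)[C:7]#[N:6]`

C9-N6 and N8-C7 are the two bonds that have to be made, and the drawing marks no bond as broken: `C[N-:8][N+:3]#[C:9]C(F)(F)F.CN(C)C(=O)[C:7]#[N:6]>>CN(C)C(=O)[c:7]1[n:8](C)[n:3][c:9](C(F)(F)F)[n:6]1`. Take nothing on trust and read the left side atom by atom. In `C[N-:8][N+:3]#[C:9]C(F)(F)F`, N8 carries a methyl group and a negative formal charge, N3 carries a positive formal charge and is joined to N8 by a single bond, and C9 is joined to N3 by a triple bond and carries the trifluoromethyl group. In `CN(C)C(=O)[C:7]#[N:6]`, C7 is joined to N6 by a triple bond and carries the dimethylamide group.

The step drawn here, read from left to right, is a 1,3-dipolar cycloaddition of a nitrile imine to a nitrile.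

Now the right side. In `CN(C)C(=O)[c:7]1[n:6][c:9](C(F)(F)F)[n:3][n:8]1C`, the atoms C7, N8, N3, C9 and N6 stand in one ring of five atoms. The methyl group is still on N8, the trifluoromethyl group on C9 and the dimethylamide group on C7, while N3 and N6 carry no group. C9-N3 and N6-C7, triple bonds on the left, are ring bonds on the right. The chain of N8, N3 and C9 meets the pair C7 and N6 at both of its ends: C9 goes to N6, and N8 goes to C7. The drawing leaves open how high the way is, where on it the transition state lies, and in what order the new bonds change. Those answers have to come from the calculation.

Barriers are counted from the complex of the two partners; unless something else is named they are given in electronic energy, in the gas phase, at B3LYP-D3(BJ)/def2-SVP. Charges are IAO charges and bond orders are Wiberg bond orders in the IAO basis.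

How far apart are C9 and N6 near the start of the stretch, and N8 and C7? 1% into the stretch of the path in which the bonds change, the electronic energy at B3LYP-D3(BJ)/def2-SVP in the gas phase stands at 6.1 kcal/mol above the complex of the two partners; C9-N6 is 2.39 Å long (bond order 0.09), N8-C7 is 2.62 Å long (0.06).

How high is the barrier that these atoms have to pass? The calculation finds a barrier of 9.1 kcal/mol in electronic energy above the complex of the two partners at B3LYP-D3(BJ)/def2-SVP in the gas phase. A second calculation on the same geometry gives a barrier of 11.0 kcal/mol in electronic energy above the complex of the two partners at ωB97M-V/def2-TZVP//B3LYP-D3(BJ)/def2-SVP in the gas phase.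

Where on the path does the top of that barrier lie? The transition state lies at 26% of the stretch of the path in which the bonds change. What do C9-N6 and N8-C7 measure at that point? 26% into the stretch of the path in which the bonds change, the electronic energy at B3LYP-D3(BJ)/def2-SVP in the gas phase stands at 9.1 kcal/mol above the complex of the two partners; C9-N6 is 2.05 Å long (bond order 0.30), N8-C7 is 2.40 Å long (0.16). The point at 26% of that stretch is not the path's end: its energy stands 93.8 kcal/mol above the minimum at the product end of the path. The calculation assigns the step a -84.7 kcal/mol reaction energy in electronic energy between the minima at the two ends of the path at B3LYP-D3(BJ)/def2-SVP in the gas phase.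

How far have the two forming bonds changed at the transition state? The two forming bonds have made 17% of their change in bond order at the transition state, on average: by that measure (under 40% early, over 60% late) it is early; where it lies on the way, in per cent of the stretch, is another measure.

Do C9-N6 and N8-C7 change together, or one after the other? Along the path C9-N6 changes before N8-C7. Can that order be put in figures? C9-N6 reaches half of its change at 45% of the stretch of the path in which the bonds change, and N8-C7 reaches half of its change at 68% of that stretch.

The path runs in one stage.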